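How does the step `CC[C@:4]1(C2CCCC2)[CH2:8][C:7](=O)[O:5]1>>CC[C:4](C1CCCC1)=[O:5].O=[C:7]=[CH2:8]` run, and what does it cost in energy?

C4 is a quaternary carbon: it carries an ethyl group and a cyclopentyl group, and its other two bonds go to the ring atoms O5 and C8. C8 is a methylene group that stands between C4 and C7, and it bears nothing besides its two hydrogens. C7 is the carbonyl carbon of the lactone: it carries the exocyclic oxygen and is bonded to the ring oxygen O5. The ring of the reactant has four members.

The step drawn here, read from left to right, is a [2+2] cycloreversion of a beta-lactone to a ketene and a carbonyl compound.

Comparing the two sides of the drawing leaves four changes to keep in view. Two ring bonds break, C8-C4 and O5-C7. C8-C7 rises to a double bond, and C4-O5 rises to a double bond. No bond is marked as forming. C4 and O5 therefore leave as the carbonyl group of the ketone `CCC(=O)C1CCCC1`, which keeps the ethyl and cyclopentyl groups. C7 and C8 leave with the exocyclic oxygen as the ketene `C=C=O`.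

From the structures alone, a forecaster made four guesses. The forecaster expected the fragmentation to be uphill. It reasoned that a ketene would be a poor sink and that two stable sigma bonds would be lost. It expected a barrier of the kind met in thermal fragmentations that pass through a polarized, partly zwitterionic transition state.

The forecaster judged the substituents on C4 to matter most. It reasoned that the two alkyl groups would stabilize positive charge at C4 as C8-C4 stretched. It reasoned that C8 would take on carbanion character, delocalized through C7 in an enolate-like fragment. The forecaster concluded that C8-C4 would lengthen well ahead of O5-C7. It reasoned that the oxygen lone pair would then collapse into the new ketone pi bond.

The forecaster concluded that an uphill step should have a late transition state, with both bonds already much elongated. It pictured a single transition state with no intermediate, and it concluded that the path would run in one stage.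

Now to the calculation. The level is B3LYP-D3(BJ)/def2-SVP in the gas phase and the energies are given in electronic energy, unless something else is named; a barrier is counted from the minimum at the reactant end of the path. The charges are IAO charges and the bond orders are of Wiberg's kind, in the IAO basis.

On the climb, the place to look is the pair of ring bonds that break, C8-C4 and O5-C7. At 49% of the stretch of the path in which the bonds change the electronic energy at B3LYP-D3(BJ)/def2-SVP in the gas phase is 49.1 kcal/mol above the minimum at the reactant end of the path, with C8-C4 at 2.29 Å (bond order 0.42), O5-C7 at 1.57 Å (0.68).

Where does the transition state lie? The transition state lies at 55% of the stretch of the path in which the bonds change. As for its placing, the blind forecast that the transition state would be late does not hold: judged by how far the bond changes have come, the transition state is central.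

How high is that saddle point? The calculation gives a barrier in electronic energy above the minimum at the reactant end of the path at B3LYP-D3(BJ)/def2-SVP in the gas phase that comes to 49.7 kcal/mol. Beside it stands a barrier in electronic energy above the minimum at the reactant end of the path at ωB97M-V/def2-TZVP//B3LYP-D3(BJ)/def2-SVP in the gas phase that comes to 54.3 kcal/mol. On the height of the climb, the blind forecast of 55.0 kcal/mol for the barrier in electronic energy above the minimum at the reactant end of the path at B3LYP-D3(BJ)/def2-SVP in the gas phase came out 5.3 kcal/mol too high.

Do the two ring bonds change together or one after the other? C8-C4 reaches half of its change at 45% of the stretch of the path in which the bonds change, and O5-C7 reaches half of its change at 59% of that stretch. The blind forecast that C8-C4 would change before O5-C7 along the path has the numbers leaning its way: they put C8-C4 ahead, though not by enough on every measure for a firm call.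

And what is the shape of the whole path? The forecast that the path would run in one stage holds: the path has a single stage.

Past the saddle point, the place to look is the same pair of ring bonds. At 99% of the stretch of the path in which the bonds change the electronic energy at B3LYP-D3(BJ)/def2-SVP in the gas phase is 33.8 kcal/mol above the minimum at the reactant end of the path, with C8-C4 at 2.76 Å (bond order 0.02), O5-C7 at 2.19 Å (0.10). The point at 99% of that stretch is not the path's end: its energy stands 12.6 kcal/mol above the minimum at the product end of the path. The step has a 21.2 kcal/mol reaction energy in electronic energy between the minima at the two ends of the path at B3LYP-D3(BJ)/def2-SVP in the gas phase.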